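The question is how high the barrier of the step `CO[B:7](OC)[CH2:1][C:8](C(F)F)=[O:6]>>CO[B:7](OC)[O:6][C:8](C(F)F)=[CH2:1]` is, and what its transition state looks like.

On seeing the structures the forecaster pictured a concerted rearrangement that would run through a ring of B7, C1, C8 and O6. As drawn, from left to right, this step is a 1,3-shift of boron from carbon to oxygen in an alpha-boryl ketone.

The drawn structures give the starting point. In the reactant, B7 is bonded to C1 and to the oxygens of two methoxy groups. C1 is a methylene carbon between B7 and C8, and C8 carries the carbonyl oxygen O6 and the difluoromethyl group. In the product, B7 is bonded to three oxygens: O6 and those of the two methoxy groups. C8 still carries the difluoromethyl group, and C1 is now a methylene end. As drawn, B7-O6 forms and B7-C1 breaks, C1-C8 rises to a double bond and C8-O6 drops to a single bond.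

The forecaster reasoned that the electrons of the boron-carbon bond would flow toward C8 and that the carbonyl pi electrons would flow onto O6. It assumed that O6 would then donate into the empty orbital on boron. The forecaster argued that the two methoxy groups would feed their lone pairs into that same orbital, and that boron would thus be a weaker electrophile toward O6 than a boron with only carbon substituents. That should weaken the first contact between oxygen and boron, and it should raise the barrier. The forecaster judged that the difluoromethyl group would withdraw electron density and would make O6 a poorer donor toward boron, so the barrier should go up further. The forecaster concluded that the barrier would lie somewhat above that of a boron with only carbon substituents. The forecaster reasoned that a geometrically constrained shift would need both bonds partly formed and partly broken at the saddle point, and it concluded that the transition state would be central. It expected B7-C1 to be stretched beyond its reactant value and B7-O6 to be still longer than its product value.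

What does the saddle point look like as a stationary point? The optimised structure has a single imaginary frequency of 569i cm-1. Of the stretching of the two forming and breaking bonds in the imaginary mode, B7-O6 makes up 43%. Along the path the bonds change in one stage.

How high is the climb to it? What follows is electronic energy with zero-point energy at ωB97X-D/def2-TZVP on geometries from B3LYP-D3(BJ)/def2-SVP in the gas phase wherever nothing else is named, with each barrier counted from the minimum at the reactant end of the path. The calculation gives a barrier of 30.2 kcal/mol in electronic energy with zero-point energy above the minimum at the reactant end of the path at ωB97X-D/def2-TZVP//B3LYP-D3(BJ)/def2-SVP in the gas phase. The blind forecast of 21.0 kcal/mol for the barrier in electronic energy with zero-point energy above the minimum at the reactant end of the path at ωB97X-D/def2-TZVP//B3LYP-D3(BJ)/def2-SVP in the gas phase lies 9.2 kcal/mol under the calculated value. For the step as a whole the path has a reaction energy in electronic energy with zero-point energy between the minima at the two ends of the path at ωB97X-D/def2-TZVP//B3LYP-D3(BJ)/def2-SVP in the gas phase that comes to -9.4 kcal/mol.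

How far has boron moved away from carbon at the saddle point? The computed path starts from B7-C1 measuring 1.59 Å at the reactant end of the path. The optimised saddle point has B7-C1 measuring 1.86 Å at the transition state. The forecast of 1.92 Å for B7-C1 is 0.06 Å longer than the calculated value and counts as a hit.

And how close has boron come to oxygen? The path ends with B7-O6 measuring 1.39 Å at the product end of the path. The saddle point has B7-O6 measuring 1.67 Å at the transition state. The forecast of 1.72 Å for B7-O6 is 0.05 Å longer than the calculated value and counts as a hit.

What do the charges on the three atoms of the shift do? For this question and the next, the bond orders are of Wiberg's kind, in the IAO basis and the charges are IAO charges, at B3LYP-D3(BJ)/def2-SVP. Boron has 0.50 e on B7 at the reactant end of the path and 0.56 e on B7 at the transition state. The methylene carbon has -0.47 e on C1 at the reactant end of the path and -0.47 e on C1 at the transition state. The carbonyl oxygen has -0.38 e on O6 at the reactant end of the path and -0.37 e on O6 at the transition state.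

Where between the two ends of the path does the saddle point stand? Around boron the computed structure has a bond order of 0.55 for B7-O6 and a bond order of 0.53 for B7-C1. Around C8 it has a bond order of 1.31 for C1-C8 and a bond order of 1.41 for C8-O6. B7-O6 has covered 55% of the way to its product bond order, and B7-C1 has covered 43% of the way to its product bond order. The two forming and breaking bonds have made 49% of their change in bond order on average, with a synchronicity of 0.88 at the transition state. The blind forecast that the transition state would be central holds: the transition state is central.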